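I start with the reaction as drawn: `CC/[CH:3]=[N+:2](/C)[O-:5].O=C(C(F)(F)F)[CH:8]=[CH2:9]>>CC[C@H:3]1[N:2](C)[O:5][C@H:8](C(=O)C(F)(F)F)[CH2:9]1`. C3 carries an ethyl group. N2 carries a methyl group and bears the positive charge. O5 sits on N2 and bears the negative charge. On the alkene, C8 carries the trifluoroacetyl group and C9 is a bare methylene end. Two bonds form, C3-C9 and O5-C8. That closes a ring of C3, N2, O5, C8 and C9.

Now the one change. The methyl member has a methyl group on C8 in place of the trifluoroacetyl group, and its alkene is `[CH2:9]=[CH:8]C`. The dipole stays as it is. The changed group sits directly on C8, an atom that gains a bond.

What would that do? The forecaster reasoned that a methyl group would do nothing to lower the alkene's empty orbital. It reasoned that the trifluoroacetyl group would pull electron density out of the alkene. That should bring the empty orbital close to the occupied orbital of the dipole. The forecaster expected the trifluoroacetyl member to have the lower barrier. It guessed the width of the gap as well.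

Unless something else is named, barriers are counted from the separated molecules and given in electronic energy, in the gas phase, at ωB97M-V/def2-TZVP//B3LYP-D3(BJ)/def2-SVP. Each member's transition state is the endo one; the exo paths are not compared here. On the order of the two barriers, the blind forecast that the trifluoroacetyl member would have the lower barrier holds: the barrier in electronic energy above the separated molecules at ωB97M-V/def2-TZVP//B3LYP-D3(BJ)/def2-SVP in the gas phase for the methyl member, 15.3 kcal/mol, is higher than that for the trifluoroacetyl member, 5.2 kcal/mol. The blind forecast of 6.0 kcal/mol for the gap by which the trifluoroacetyl member would lie below the other, both barriers taken in electronic energy above the separated molecules at ωB97M-V/def2-TZVP//B3LYP-D3(BJ)/def2-SVP in the gas phase, came out 4.1 kcal/mol too small. In the calculation, the barrier in electronic energy above the separated molecules at ωB97M-V/def2-TZVP//B3LYP-D3(BJ)/def2-SVP in the gas phase of the trifluoroacetyl member lies 10.1 kcal/mol below that of the methyl member.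

Now the transition states, one bond at a time. By bond order is meant the Wiberg bond order in the IAO basis, at B3LYP-D3(BJ)/def2-SVP. The changed group sits on C8. I ask about O5-C8 now. In the optimised structures, O5-C8 at the transition state of the methyl member, 2.16 Å, is shorter than that bond at the transition state of the trifluoroacetyl member, 2.40 Å. On bond order, the share of its change in bond order that O5-C8 has made at the transition state of the methyl member, 35%, is larger than that at the transition state of the trifluoroacetyl member, 20%.

I move on to the other new bond, C3-C9. For distance, C3-C9 at the transition state of the methyl member, 2.17 Å, is longer than that bond at the transition state of the trifluoroacetyl member, 2.00 Å. For bond order, the share of its change in bond order that C3-C9 has made at the transition state of the trifluoroacetyl member, 50%, is larger than that at the transition state of the methyl member, 41%.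

I stay with the trifluoroacetyl member and set its two new bonds side by side. At the transition state of the trifluoroacetyl member, O5-C8 is less advanced than C3-C9. Where on the path do the two saddle points sit? The transition state is early in both members.

I turn to where the step ends, the closed ring. Here the calculation sets the two members side by side: the reaction energy in electronic energy between the separate, relaxed molecules of the two sides at ωB97M-V/def2-TZVP//B3LYP-D3(BJ)/def2-SVP in the gas phase for the methyl member, -34.7 kcal/mol, is lower than that for the trifluoroacetyl member, -30.9 kcal/mol. I also have a second pair of barriers to place. I commit them plainly: the barrier in electronic energy above the separated molecules at B3LYP-D3(BJ)/def2-SVP in the gas phase for the trifluoroacetyl member, -2.2 kcal/mol, is lower than that for the methyl member, 10.0 kcal/mol.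

How does the O5-C8 distance at the transition state go with the barrier?

In this pair the lower barrier in electronic energy above the separated molecules at ωB97M-V/def2-TZVP//B3LYP-D3(BJ)/def2-SVP in the gas phase goes with the longer O5-C8 distance at the transition state.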